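Look at this molecule: `O=[C:2]([CH:5]=[N+:3]=[N-:7])[CH2:9]c1ccncc1`. What sits on the reacting atoms? C2 carries the carbonyl oxygen and is bonded to both C5 and C9. C5 bears one hydrogen and the diazo group, with N3 attached to it and N7 at the far end. C9 is a methylene carbon that links C2 to a pyridine ring.

Here is the whole step: `O=[C:2]([CH:5]=[N+:3]=[N-:7])[CH2:9]c1ccncc1>>[N:7]#[N:3].O=[C:2]=[CH:5][CH2:9]c1ccncc1`.

The step drawn here, read from left to right, is a Wolff rearrangement.

What must change? You can read it off the drawing: C5-N3 breaks, C9-C2 breaks and C9-C5 forms, while C2-C5 rises to a double bond and N3-N7 to a triple bond. The products are dinitrogen, from N3 and N7, and a ketene holding C2 and C5.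

What would you forecast from the drawing alone? The forecaster reasoned that the very stable dinitrogen would make a good leaving group. It reasoned that conjugation with the carbonyl would still make breaking the carbon-nitrogen bond cost real energy. The forecaster thought the electron-poor pyridine ring would leave C9 a modest migrating group. From these points a figure for the barrier was guessed. The forecaster expected the loss of dinitrogen to lead at the transition state. It reasoned that C5-N3 would have to lengthen substantially before C9 could shift into the developing empty orbital on C5. C9-C5 should still be long there, with only a fraction of a bond formed.

Now take the distances. The path opens with C5-N3 measuring 1.31 Å at the reactant end of the path. The saddle point then has C9-C5 at 2.23 Å and C9-C2 at 1.62 Å and C5-N3 at 2.15 Å at the transition state. As for C9-C5, the forecast of 2.15 Å for C9-C5 came out 0.08 Å too short, which counts as a hit. The forecast of 2.00 Å for C5-N3 came out 0.15 Å too short, which counts as a hit.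

How far has each bond come? By bond order is meant the Wiberg bond order in the IAO basis, by charge the IAO charge, at B3LYP-D3(BJ)/def2-SVP. In the calculation, C5-N3 has covered 82% of the way to its product bond order at the transition state, and C9-C5 has covered 17% of the way to its product bond order. C9-C2 has covered 20% of the way to its product bond order. Along the path C9-C5 lags behind C5-N3. The blind forecast that C5-N3 would be further along than C9-C5 at the transition state holds: C5-N3 is further along than C9-C5 at the transition state.

Where does the saddle point lie between the two ends? The three forming and breaking bonds have made 40% of their change in bond order on average at the transition state. The saddle point is early, and the path runs in one stage.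

What moves in the motion across the saddle? The structure has a single imaginary frequency of 314i cm-1, and C5-N3 makes up 72% of the stretching of the three forming and breaking bonds in the imaginary mode.

So how high is the climb? What follows is electronic energy at ωB97M-V/def2-TZVP on geometries from B3LYP-D3(BJ)/def2-SVP in the gas phase wherever nothing else is named, with each barrier counted from the reactant at its lowest located minimum. The calculation gives a 34.0 kcal/mol barrier in electronic energy above the reactant at its lowest located minimum at ωB97M-V/def2-TZVP//B3LYP-D3(BJ)/def2-SVP in the gas phase. The blind forecast of 27.0 kcal/mol for the barrier in electronic energy above the reactant at its lowest located minimum at ωB97M-V/def2-TZVP//B3LYP-D3(BJ)/def2-SVP in the gas phase came out 7.0 kcal/mol too low.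

And where does the step end? It ends with a -32.8 kcal/mol reaction energy in electronic energy between the separate, relaxed molecules of the two sides at ωB97M-V/def2-TZVP//B3LYP-D3(BJ)/def2-SVP in the gas phase.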